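I start with what is drawn. `CC[C:1](=[O:4])[C@:9](O)([O-:6])[C:7](C)(C)C>>CC[C@@:1]([O-:4])([C:9](O)=[O:6])[C:7](C)(C)C`

I read the left side atom by atom. C1 is a carbonyl carbon: it carries an ethyl group and a double bond to O4. C9 stands next to it. C9 has four neighbours: C1, a hydroxyl oxygen, O6 and C7. O6 bears the formal negative charge. C7 is the central carbon of a tert-butyl group, with three methyl groups on it. So the left side has a ketone beside a carbon that holds two oxygens.

Now the right side. C7 stands on C1. C1 has four neighbours here: the ethyl group, O4, C9 and C7. O4 bears the formal negative charge. C9 has three neighbours: C1, the hydroxyl oxygen and O6, which makes a carboxylic acid group. The stereocentre is C9 on the left and C1 on the right.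

The step drawn here, read from left to right, is a 1,2-shift of a carbon group in the hydroxide adduct of an aliphatic 1,2-diketone, the migration step of the benzilic acid rearrangement.

I list the changes. C9-C7 breaks. C7-C1 forms. C1-O4 drops to a single bond. O6-C9 rises to a double bond. The ethyl group stays on C1, the hydroxyl group stays on C9, and C1 and C9 stay bonded to each other on both sides. That leaves two things to settle: where the transition state lies, and whether the two bonds change together or one after the other.

I need the calculation for that. What follows is electronic energy at B3LYP-D3(BJ)/ma-def2-SVP (with p functions on hydrogen) in a conductor-like polarizable continuum model of water wherever nothing else is named, with each barrier counted from the minimum at the reactant end of the path; the geometries were optimised in that medium too. Charges are IAO charges and bond orders are Wiberg bond orders in the IAO basis.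

I look at C7 and hold it against C1 and C9. At 1% of the stretch of the path in which the bonds change the electronic energy at B3LYP-D3(BJ)/ma-def2-SVP (with p functions on hydrogen) in a conductor-like polarizable continuum model of water is 5.8 kcal/mol above the minimum at the reactant end of the path, with C7-C1 at 2.46 Å (bond order 0.03), C9-C7 at 1.69 Å (0.81).

Where does the transition state lie? The transition state comes at 39% of the stretch of the path in which the bonds change.

How high does that saddle point stand? The climb comes out as a barrier of 15.3 kcal/mol in electronic energy above the minimum at the reactant end of the path at B3LYP-D3(BJ)/ma-def2-SVP (with p functions on hydrogen) in a conductor-like polarizable continuum model of water. Beside it I set a barrier of 21.7 kcal/mol in electronic energy above the minimum at the reactant end of the path at ωB97M-V/def2-TZVP//B3LYP-D3(BJ)/ma-def2-SVP (with p functions on hydrogen) in a conductor-like polarizable continuum model of water.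

What do C7-C1 and C9-C7 look like at that saddle point? At 39% of the stretch of the path in which the bonds change the electronic energy at B3LYP-D3(BJ)/ma-def2-SVP (with p functions on hydrogen) in a conductor-like polarizable continuum model of water is 15.3 kcal/mol above the minimum at the reactant end of the path, with C7-C1 at 2.39 Å (bond order 0.24), C9-C7 at 2.23 Å (0.33).

Which of the two is further along there? At the transition state, C9-C7 is further along than C7-C1.

How far have the two bonds gone there? The two forming and breaking bonds have made 45% of their change in bond order at the transition state, on average: by that measure (under 40% early, over 60% late) it is central; where it lies on the way, in per cent of the stretch, is another measure.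

Do C9-C7 and C7-C1 change together or one after the other? Along the path C9-C7 changes before C7-C1.

Where does each bond reach the midpoint of its change? C9-C7 reaches half of its change at 29% of the stretch of the path in which the bonds change, and C7-C1 reaches half of its change at 63% of that stretch.

The path runs in one stage.

I go on to C7-C1 and C9-C7 once more. At 75% of the stretch of the path in which the bonds change the electronic energy at B3LYP-D3(BJ)/ma-def2-SVP (with p functions on hydrogen) in a conductor-like polarizable continuum model of water is 9.9 kcal/mol above the minimum at the reactant end of the path, with C7-C1 at 2.04 Å (bond order 0.56), C9-C7 at 2.45 Å (0.10).

At 75% of that stretch the path is not yet at its end: the energy there lies 14.4 kcal/mol above the minimum at the product end of the path. The step comes with a -4.5 kcal/mol reaction energy in electronic energy between the minima at the two ends of the path at B3LYP-D3(BJ)/ma-def2-SVP (with p functions on hydrogen) in a conductor-like polarizable continuum model of water.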